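Notes to self on the cycloaddition of `[CH2:1]=[N+:7](C)[N-:6]C(C)=O` with `[CH:9]#[CH:5]`. Start with what sits where. N6 carries the formal negative charge and an acetyl group. N7, next to it, carries the formal positive charge and a methyl group, and it is drawn with a double bond to C1, a plain methylene end. The alkyne carbons C9 and C5 bear only hydrogen. Two new bonds close the ring: C1-C9 forms and N6-C5 forms. The product `CC(=O)N1C=CCN1C` is a five-membered ring with the acetyl group still on one nitrogen and the methyl group on the other.

What one would say from the structures alone: the forecaster reasoned that the acetyl group spreads the negative charge of N6 into the carbonyl, and it reasoned that this steadies the reactant and pushes the barrier up somewhat. It thought that bending the alkyne should be the main cost. For the reaction energy the forecaster argued that two pi bonds are traded for two sigma bonds in a relaxed ring, so a large release of energy was expected. It also expected lost conjugation between N6 and the acetyl group to take some of that release back, though it was mistaken to count that conjugation as lost: N6 loses its formal negative charge but stays conjugated with the carbonyl as an amide.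

Convention for my energies: unless something else is named, an energy here is an electronic energy at ωB97M-V/def2-TZVP on geometries from B3LYP-D3(BJ)/def2-SVP in the gas phase, and a barrier is counted from the separated molecules. For the climb to the saddle point the calculation gives a barrier of 12.3 kcal/mol in electronic energy above the separated molecules at ωB97M-V/def2-TZVP//B3LYP-D3(BJ)/def2-SVP in the gas phase. On that number, the blind forecast of 12.0 kcal/mol for the barrier in electronic energy above the separated molecules at ωB97M-V/def2-TZVP//B3LYP-D3(BJ)/def2-SVP in the gas phase came out 0.3 kcal/mol too low, which counts as a hit. The other side of the profile shows a reaction energy in electronic energy between the separate, relaxed molecules of the two sides at ωB97M-V/def2-TZVP//B3LYP-D3(BJ)/def2-SVP in the gas phase that comes to -61.7 kcal/mol. The blind forecast of -52.0 kcal/mol for the reaction energy in electronic energy between the separate, relaxed molecules of the two sides at ωB97M-V/def2-TZVP//B3LYP-D3(BJ)/def2-SVP in the gas phase came out 9.7 kcal/mol too high.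

Now the starting point of the count. The two partners form a complex on the way in, and from there the same saddle point has a barrier of 13.4 kcal/mol in electronic energy above the complex of the two partners at ωB97M-V/def2-TZVP//B3LYP-D3(BJ)/def2-SVP in the gas phase. At the level of the geometry itself, counted from the complex of the two partners the barrier in electronic energy at B3LYP-D3(BJ)/def2-SVP in the gas phase is 2.8 kcal/mol higher than counted from the separated molecules. One caution: in a basis of this size each partner borrows the other's basis functions once the two are close, which lowers the complex and the transition state by a few kcal/mol against the separated molecules (basis-set superposition).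

Then the level of theory on fixed geometries: with the saddle point and the minima on both sides kept as optimised at B3LYP-D3(BJ)/def2-SVP, the barrier in electronic energy above the separated molecules in the gas phase comes to 7.5 kcal/mol at B3LYP-D3(BJ)/def2-SVP, 12.9 kcal/mol at B3LYP/6-31G(d), 13.0 kcal/mol at ωB97X-D/def2-TZVP and 12.3 kcal/mol at ωB97M-V/def2-TZVP. Against the geometry's own level, in electronic energy in the gas phase, the change from B3LYP-D3(BJ)/def2-SVP to B3LYP/6-31G(d)//B3LYP-D3(BJ)/def2-SVP raises the barrier, counted from the separated molecules, by 5.4 kcal/mol. Likewise, in electronic energy in the gas phase, the change from B3LYP-D3(BJ)/def2-SVP to ωB97X-D/def2-TZVP//B3LYP-D3(BJ)/def2-SVP raises the barrier, counted from the separated molecules, by 5.4 kcal/mol.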